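`CC[C:1](=[O:9])[C:8](C)(C)[B:2](OC)OC>>CC[C:1]([O:9][B:2](OC)OC)=[C:8](C)C`

`CO[B:2](OC)[C:8](C)(C)[C:1](C#N)=[O:9]>>CO[B:2](OC)[O:9][C:1](C#N)=[C:8](C)C`

Each of the two reactions drawn here, read from left to right, is a 1,3-shift of boron from carbon to oxygen in an alpha-boryl ketone.

The ethyl member and the cyano member start from the same core: a ketone whose carbonyl carbon C1 is double-bonded to O9 and singly bonded to C8. C8 carries two methyl groups and the boron atom B2, and B2 carries two methoxy groups. In both reactions the B2-O9 bond forms and the B2-C8 bond breaks, so boron passes from carbon to oxygen across the chain C8, C1, O9. Within that chain, C8-C1 rises to a double bond and C1-O9 drops to a single bond. The methyl groups stay on C8 and the methoxy groups stay on B2. The two members differ in one group, the remaining substituent on C1: an ethyl group in the ethyl member, a cyano group in the cyano member. Each is attached through a carbon atom directly to C1, the central atom of the chain, which stands next to both atoms that exchange a bond with boron. Each product is an enol borate: B2 bears O9 and the two methoxy oxygens, and the new double bond joins C8, with its two methyl groups, to C1, with O9 and the ethyl or cyano group.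

Electronic energy and the level B3LYP-D3(BJ)/def2-SVP apply to every barrier here; for either member a barrier is the height above the reactant at its lowest located minimum; two barriers that lie 1.0 kcal/mol or less apart count as too close to call; each structure is the one optimised in the gas phase, with the solvent model added by a single-point calculation.

The barriers in the gas phase are 26.5 kcal/mol for the ethyl member and 30.4 kcal/mol for the cyano member; the gap is 3.9 kcal/mol, and the lower barrier is the ethyl member's.

In a conductor-like polarizable continuum model of toluene the barrier is 26.4 kcal/mol for the ethyl member and 30.7 kcal/mol for the cyano member; between the two lies a gap of 4.3 kcal/mol, the ethyl member being the lower.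

From the gas phase to the conductor-like model of toluene the ethyl member's barrier moves by -0.1 kcal/mol and the cyano member's by +0.3 kcal/mol; the cyano member's barrier less the ethyl member's makes a gap of +3.9 kcal/mol before the change and of +4.3 kcal/mol after, a move of 0.4 kcal/mol.

With 30 pairs of 35 reactions of this class counted, barriers move by 0.5 kcal/mol in the median, gaps by 0.3 kcal/mol, each taken without its sign; in eight of ten pairs the gap moves by 0.8 kcal/mol at most; taken over the 23 pairs whose gap is called in the gas phase: the same order in the conductor-like model of toluene in 22, the other order in none, too close to call in 1; this pair is among those counted.

If a further pair of this class is in question, the estimate of the gap in the conductor-like model of toluene is the gap in the gas phase, to within 0.8 kcal/mol in eight cases of ten; a barrier by itself moves by 0.5 kcal/mol in the median, more than a gap (0.3 kcal/mol) but less than twice as far; these numbers are on the change of medium alone, not on how true the continuum model is.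

With 0.4 kcal/mol, the move of this pair's gap lies within the allowance of 0.8 kcal/mol; and the order stands: the lower barrier is the ethyl member's in the gas phase and in the conductor-like model of toluene.

How often such an estimate holds was counted on some computed cases of the class; for further cases it may hold less often.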